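Read the drawing from left to right, and start with what sits on each atom that takes part: `[BH3-:7][NH3+:1].COc1cccc(/[CH:9]=[N:5]/C)c1>>[BH2:7][NH2:1].COc1cccc([CH2:9][NH:5]C)c1`. As drawn, from left to right, this step is a transfer of two hydrogens from an amine borane to an imine.

The amine borane is `[BH3-:7][NH3+:1]`. Boron B7 carries three hydrogens, one of them H7, and is drawn with a formal minus charge. Nitrogen N1 also carries three hydrogens, one of them H1, and is drawn with a formal plus charge. B7 and N1 are bonded directly to each other, and neither atom bears a carbon group.

The imine is `COc1cccc(/[CH:9]=[N:5]/C)c1`. Its carbon C9 is double-bonded to nitrogen N5. C9 bears one hydrogen and a benzene ring, and N5 bears a methyl group. A methoxy group stands on the ring, with one ring carbon between its position and the ring carbon that bears C9. The two ring positions next to that carbon carry hydrogens.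

Six named atoms take part: B7, N1, H1, H7, C9 and N5. H7 goes from boron to carbon: B7-H7 breaks and H7-C9 forms. H1 goes from one nitrogen to the other: H1-N1 breaks and H1-N5 forms. That makes two bonds that form and two that break. In the same step, C9-N5 drops to a single bond.

On the right of the arrow stands the amine `C[NH:5][CH2:9]c1cccc(OC)c1`. Its carbon C9 now bears two hydrogens and the benzene ring. Its nitrogen N5 bears the former H1, the methyl group and C9. The methoxy group and the ring are drawn unchanged. Beside it stands `[BH2:7][NH2:1]`, in which B7 and N1 each carry two hydrogens, and the formal charges of the starting amine borane are gone.

Energies are electronic, at B3LYP-D3(BJ)/def2-SVP in the gas phase, counted from the complex of the two partners; how far a bond has come means the share made of its change in Wiberg bond order between the path's two ends. 19.9 kcal/mol up to the saddle point, -17.9 kcal/mol from end to end of the path. At the saddle point H1-N5 measures 1.26 Å (bond order 0.47), H7-C9 measures 1.65 Å (bond order 0.26), H1-N1 measures 1.32 Å (bond order 0.43) and B7-H7 measures 1.33 Å (bond order 0.66). On the mean the four forming and breaking bonds have come 38% of their way at the saddle point; the 36 steps of its class computed alike show a median of 38%, eight of ten between 36% and 41%: this step lies inside that span. Up to a reaction energy of -19.1 kcal/mol, their median, these steps make up the more downhill half, with saddle points at a median of 38%; the other half at 38%: in this class the two halves do not part clearly; this step is of the less downhill half. The 87 classes computed alike, cut in three by their median reaction energies: in the most downhill third (-107.9 kcal/mol to -31.5 kcal/mol) the classes' saddle points lie at a median of 27%, in the middle third at 39%, in the third at the uphill end (-9.5 kcal/mol to +39.7 kcal/mol) at 51%; this step's class, at -19.1 kcal/mol, is of the middle third; for related steps textbooks know this direction, the more downhill the earlier the saddle point, as the Hammond postulate.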